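`C[N+:3](=[CH2:7])[CH-:8]/[CH:6]=[C:2](/c1ccoc1)[CH3:9]`

Start with what sits where. The nitrogen N3 carries a methyl group, the methylene carbon C7 and the chain carbon C8, and as drawn N3 bears the plus charge and C8 the minus charge. From C8 the chain runs through C6 to C2, and C2 carries a furan ring and the methyl carbon C9. Written out with labels, the step is `C[N+:3](=[CH2:7])[CH-:8]/[CH:6]=[C:2](/c1ccoc1)[CH3:9]>>C[N:3]([CH3:7])/[CH:8]=[CH:6]\[C:2](c1ccoc1)=[CH2:9]`.

As drawn, from left to right, this step is a [1,6] shift of hydrogen from a methyl group, cis to the dipole on the far carbon of the vinyl group, to the methylene end of a vinyl azomethine ylide, giving an N-methyl-1-aminodiene.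

Across the arrow, H9 leaves C9 and ends up on C7: H9-C9 breaks and H9-C7 forms. The rest of the change is in the drawing. C9-C2 rises to a double bond, C2-C6 drops to a single bond, C6-C8 rises to a double bond, and N3-C7 drops to a single bond. The furan ring stands on C2 on both sides of the arrow, and the product is drawn with no charges at all.

Anyone planning on this diene has a few plain questions. How much energy does it take to carry H9 across? How much comes free between the two ends of the path? And how far does each answer differ from one level of theory to the next?

The saddle point and the two minima were optimised at B3LYP-D3(BJ)/def2-SVP, and each further level is a single point on those structures. One convention covers the energies from here on: the level is B3LYP-D3(BJ)/def2-SVP in the gas phase, the energies are given in electronic energy and a barrier is counted from the minimum at the reactant end of the path, unless something else is named.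

For the passage of H9 from C9 to C7, one set of structures, the saddle point and the minima on both sides as optimised at B3LYP-D3(BJ)/def2-SVP, gives a barrier in electronic energy above the minimum at the reactant end of the path in the gas phase of 3.5 kcal/mol at B3LYP-D3(BJ)/def2-SVP, 3.8 kcal/mol at B3LYP/6-31G(d), 3.9 kcal/mol at B3LYP/def2-SVP, 5.3 kcal/mol at M06-2X/6-311+G(d,p), 5.9 kcal/mol at M06-2X/def2-TZVP and 5.1 kcal/mol at ωB97X-D/def2-TZVP.

Now the other end of the path, the neutral product set against the charged ylide. At the level of the optimisation, the calculation has a reaction energy of -19.8 kcal/mol in electronic energy between the minima at the two ends of the path at B3LYP-D3(BJ)/def2-SVP in the gas phase. Beside it stand a reaction energy of -21.2 kcal/mol in electronic energy between the minima at the two ends of the path at B3LYP/6-31G(d)//B3LYP-D3(BJ)/def2-SVP in the gas phase and a reaction energy of -19.9 kcal/mol in electronic energy between the minima at the two ends of the path at B3LYP/def2-SVP//B3LYP-D3(BJ)/def2-SVP in the gas phase. The next pair of levels brings a reaction energy of -23.3 kcal/mol in electronic energy between the minima at the two ends of the path at M06-2X/6-311+G(d,p)//B3LYP-D3(BJ)/def2-SVP in the gas phase and a reaction energy of -23.0 kcal/mol in electronic energy between the minima at the two ends of the path at M06-2X/def2-TZVP//B3LYP-D3(BJ)/def2-SVP in the gas phase. The remaining level gives a reaction energy of -23.5 kcal/mol in electronic energy between the minima at the two ends of the path at ωB97X-D/def2-TZVP//B3LYP-D3(BJ)/def2-SVP in the gas phase.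

How large is the shift in the barrier at each level, counted against the level of the optimisation? Taking the levels in the same order, from B3LYP-D3(BJ)/def2-SVP to B3LYP/6-31G(d)//B3LYP-D3(BJ)/def2-SVP the barrier, counted from the minimum at the reactant end of the path, moves by 0.3 kcal/mol: the two values count as about the same; both barriers are in electronic energy in the gas phase. For the next one, from B3LYP-D3(BJ)/def2-SVP to B3LYP/def2-SVP//B3LYP-D3(BJ)/def2-SVP the barrier, counted from the minimum at the reactant end of the path, moves by 0.4 kcal/mol: the two values count as about the same; both barriers are in electronic energy in the gas phase. On to the following pair: from B3LYP-D3(BJ)/def2-SVP to M06-2X/6-311+G(d,p)//B3LYP-D3(BJ)/def2-SVP the barrier, counted from the minimum at the reactant end of the path, rises by 1.8 kcal/mol; both barriers are in electronic energy in the gas phase. The second of that pair reads the same way, and from B3LYP-D3(BJ)/def2-SVP to M06-2X/def2-TZVP//B3LYP-D3(BJ)/def2-SVP the barrier, counted from the minimum at the reactant end of the path, rises by 2.4 kcal/mol; both barriers are in electronic energy in the gas phase. For the remaining level, from B3LYP-D3(BJ)/def2-SVP to ωB97X-D/def2-TZVP//B3LYP-D3(BJ)/def2-SVP the barrier, counted from the minimum at the reactant end of the path, rises by 1.6 kcal/mol; both barriers are in electronic energy in the gas phase.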